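At the reactant end of the path every bond still stands as drawn on the left of the reaction: `C/[N+:7]([O-:3])=[CH:5]/C1CC1.C/[CH:9]=[CH:1]/C=O>>C[N:7]1[O:3][C@H:9](C)[C@@H:1](C=O)[C@@H:5]1C1CC1`. The first reactant holds a three-atom unit, C5, N7 and O3. N7 carries the formal positive charge and a methyl group, O3 carries the formal negative charge, and C5 bears a hydrogen and the cyclopropyl group. N7 is double-bonded to C5, and the methyl group on N7 and the cyclopropyl group on C5 lie on opposite sides of that double bond. The second reactant has a double bond between C1 and C9, with the formyl group on C1, the methyl group on C9, and these two groups on opposite sides.

As drawn, from left to right, this step is a 1,3-dipolar cycloaddition of a nitrone to an alkene.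

The drawing fixes which atoms must meet. C5 joins C1 and O3 joins C9, so two bonds form, C5-C1 and O3-C9. C5-N7 drops to a single bond, and C1-C9 drops to a single bond. The product as drawn holds a five-membered ring of N7, O3, C9, C1 and C5 and carries no formal charge. C9, C1 and C5 are stereocentres in it. The formyl group, both methyl groups and the cyclopropyl group are drawn alike on both sides.

With the structures read, the path can be followed. The setting, unless another is named: electronic energy, B3LYP-D3(BJ)/def2-SVP, the gas phase, with a barrier measured from the complex of the two partners. Bond orders are Wiberg bond orders in the IAO basis.

The atoms to look at are the pairs C5, C1 and O3, C9: the point at 26% of the stretch of the path in which the bonds change has an electronic energy at B3LYP-D3(BJ)/def2-SVP in the gas phase of 7.7 kcal/mol above the complex of the two partners, with 2.61 Å for C5-C1 (bond order 0.10), 2.13 Å for O3-C9 (0.23).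

Where does the transition state lie? The transition state is reached at 53% of the stretch of the path in which the bonds change.

How far have the two forming bonds changed there? The two forming bonds have made 43% of their change in bond order at the transition state, on average: by that measure (under 40% early, over 60% late) it is central; where it lies on the way, in per cent of the stretch, is another measure.

The calculation locates this transition state as endo, the reference group being the formyl group, and as s-cis.

How high is the barrier? The calculation gives a barrier of 12.5 kcal/mol in electronic energy above the complex of the two partners at B3LYP-D3(BJ)/def2-SVP in the gas phase. Beside it stands a barrier of 13.5 kcal/mol in electronic energy above the complex of the two partners at ωB97M-V/def2-TZVP//B3LYP-D3(BJ)/def2-SVP in the gas phase.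

Along the path the bonds change in one stage.

Then the bonds to read are again C5-C1 and O3-C9: the point at 97% of the stretch of the path in which the bonds change has an electronic energy at B3LYP-D3(BJ)/def2-SVP in the gas phase of 6.9 kcal/mol below the complex of the two partners, with 1.73 Å for C5-C1 (bond order 0.83), 1.48 Å for O3-C9 (0.89).

The path goes on beyond the point at 97% of that stretch: the energy there is still 6.8 kcal/mol above the minimum at the product end of the path. The step as a whole has a reaction energy that comes to -13.7 kcal/mol in electronic energy between the minima at the two ends of the path at B3LYP-D3(BJ)/def2-SVP in the gas phase.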